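`O=[CH:1][C:5]1([CH:8]=[O:4])CO1`

Let me start with the bonds. O4-C1 forms. C5-C1 breaks. Those are the two changes I can name outright from the drawing of `O=[CH:1][C:5]1([CH:8]=[O:4])CO1>>O=[CH:1][O:4]/[CH:8]=[C:5]1\CO1`.

Now I read the reactant, `O=[CH:1][C:5]1([CH:8]=[O:4])CO1`. C5 is a ring carbon of a three-membered ring with one oxygen, and it carries two formyl groups. One formyl carbon is C1. The other is C8, with its oxygen O4. In the product, `O=[CH:1][O:4]/[CH:8]=[C:5]1\CO1`, the formyl group of C1 is attached to O4. I take that as settled: a formyl group moves from carbon to oxygen.

What happens to the bonds in between? C8-C5 rises to a double bond. O4-C8 drops to a single bond. The small ring stays as drawn on both sides.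

At the saddle point the reacting atoms C1, C5, C8 and O4 form a ring of four atoms. I commit to that shape and go on.

Next I need energies, and a convention for them. Here it is: what follows is electronic energy at B3LYP-D3(BJ)/def2-SVP in the gas phase wherever nothing else is named, with each barrier counted from the minimum at the reactant end of the path. The saddle point and the minima on both sides were optimised at that level; every other level is a single point on those geometries.

My questions are these. How high is the barrier at the geometry's own level? What does the dispersion term do to it? What does each of the two other levels do to it?

I take the shifts one by one. For the dispersion term, at B3LYP-D3(BJ)/def2-SVP, in electronic energy, the D3(BJ) dispersion term moves the barrier, counted from the minimum at the reactant end of the path, by 0.2 kcal/mol, which counts as about the same. Then the next level: going from B3LYP-D3(BJ)/def2-SVP to M06-2X/def2-TZVP//B3LYP-D3(BJ)/def2-SVP, in electronic energy in the gas phase, raises the barrier, counted from the minimum at the reactant end of the path, by 3.5 kcal/mol. Then the remaining one: going from B3LYP-D3(BJ)/def2-SVP to ωB97M-V/def2-TZVP//B3LYP-D3(BJ)/def2-SVP, in electronic energy in the gas phase, raises the barrier, counted from the minimum at the reactant end of the path, by 2.6 kcal/mol.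

Now the barriers themselves, in one line: with the saddle point and the minima on both sides kept as optimised at B3LYP-D3(BJ)/def2-SVP, the barrier in electronic energy above the minimum at the reactant end of the path in the gas phase comes to 50.3 kcal/mol at B3LYP-D3(BJ)/def2-SVP, 50.1 kcal/mol at B3LYP/def2-SVP, 53.8 kcal/mol at M06-2X/def2-TZVP and 52.9 kcal/mol at ωB97M-V/def2-TZVP.

What about the two ends of the path? How far apart do the minima lie, level by level? At the geometry's own level the calculation finds a reaction energy in electronic energy between the minima at the two ends of the path at B3LYP-D3(BJ)/def2-SVP in the gas phase that comes to 9.8 kcal/mol. With the dispersion term left out I get a reaction energy in electronic energy between the minima at the two ends of the path at B3LYP/def2-SVP//B3LYP-D3(BJ)/def2-SVP in the gas phase that comes to 9.0 kcal/mol. The third level has a reaction energy in electronic energy between the minima at the two ends of the path at M06-2X/def2-TZVP//B3LYP-D3(BJ)/def2-SVP in the gas phase that comes to 8.5 kcal/mol. The fourth level ends the list with a reaction energy in electronic energy between the minima at the two ends of the path at ωB97M-V/def2-TZVP//B3LYP-D3(BJ)/def2-SVP in the gas phase that comes to 10.1 kcal/mol.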